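A: Start with the rings: a methoxy pyridine is bonded directly to the benzene ring of a quinazoline, an amino bridge joins the pyrimidine ring of that quinazoline to a pyrrolidine, and the pyrrolidine nitrogen carries a carbonyl group ending in a cyclohexane ring.

`[CH2:8]1[N:7]([C:3]([CH:1]2CCCC[CH2:2]2)=[O:5])[CH2:6][C@@H]([NH:4]c2c3c(ncn2)ccc(c3)-c2ccc(nc2)OC)C1`

B: Which bond moves?

A: C3-N7, from the carbonyl carbon to the pyrrolidine nitrogen. The motion is a turn about the carbon-nitrogen bond in a tertiary amide. C6 and C8 are the ring carbons bonded to N7, and H4 sits on the amino bridge.

B: What supplied the numbers?

A: The origin of both geometries and energies is the neural network potential OrbMol v2.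

B: The forecaster reasoned that N7, a good donor held almost flat in the ring, gave C3-N7 a fairly strong partial double bond. In the gas phase nothing stabilised the polar flat form, and the cyclohexyl group crowded the ring carbon on its side, both of which trimmed the barrier. At the saddle the forecaster had N7 turning pyramidal and the axis stretching. The end forms differed little at the amide, but H4 appeared to sit nearer O5 in the end form, and that led the forecaster to commit to a small negative reaction energy.

A: Where does the count begin?

B: The measure is gas-phase electronic energy, from the starting minimum. The rotation takes a climb of 9.7 kcal/mol to the saddle point. The path started from a single starting conformer. On the barrier the forecaster said 16.0 kcal/mol, which is 6.3 kcal/mol too high.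

A: And the end of the path?

B: The second minimum sits 5.0 kcal/mol below the first. The forecast of -0.4 kcal/mol for end minus start lay 4.6 kcal/mol too high. The path also carries 14.7 kcal/mol for the reverse step. The potential imitates ωB97M-V in def2-TZVPD.

A: What happens to the ring carbons?

B: C8 and C6 trade places: C8 is on the side of O5 at the outset, C6 at the finish. The torsion angle O5-C3-N7-C8 reads 59° at the top, against about 0° at the outset and about 170° at the finish. The dihedral angle O5-C3-N7-C6 reads -57° at the top, against about -130° at the outset and about 15° at the finish. At the top both groups on N7 lean toward O5, one on each face of the carbonyl plane.

A: And the axis itself?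

B: At the top C3-N7 reads 1.44 Å; it is 1.39 Å at the outset and 1.37 Å at the finish. On the axis at the transition state the forecaster said 1.45 Å, which is 0.01 Å too long. The total of the bond angles around N7 reads about 325° at the top, against 342° at the outset and 357° at the finish. C3-O5 is 1.22 Å at the outset, 1.21 Å at the top and 1.22 Å at the finish.

A: Does anything else turn along with it?

B: A turn about C3-C1 comes with the motion. The torsion angle N7-C3-C1-C2 goes from about -140° through 169° at the top to about 90°. C3-C1 is 1.53 Å at the outset, 1.50 Å at the top and 1.52 Å at the finish.

A: What about the amino hydrogen?

B: The contact H4···O5 reads 2.1 Å at the top, against 2.6 Å at the outset and 4.0 Å at the finish. The forecaster's guess that H4 sat nearer O5 in the end form did not hold.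

A: Was a different route looked for?

B: Only one of the two paths over the top was calculated.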